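`C/[N:3]=[CH:7]/N.C=[CH:8][NH:9]C`

On the amidine side of the drawing, C7 carries a hydrogen and an amino group and N3 a methyl group; on the enamine side, C8 carries a hydrogen and a terminal methylene, and N9 a hydrogen and a methyl group: `C/[N:3]=[CH:7]/N.C=[CH:8][NH:9]C>>C=[CH:8][CH:7](N)[N:3](C)[NH:9]C`. Sorted by what happens to the bonds, this step stands with steps that start from two molecules, from a public data set, recomputed alike, in which likewise a carbon-carbon bond forms, a nitrogen-nitrogen bond forms, a carbon-nitrogen bond breaks and a carbon-nitrogen double bond becomes a single bond. In the steps of one class the same bonds change and the same ones share an atom; the members have at most 10 non-hydrogen atoms. Both molecules are open chains, and each brings two bonded reacting atoms to the step: C7 and N3 from the amidine `C/[N:3]=[CH:7]/N`, joined by a double bond, and C8 and N9 from the enamine `C=[CH:8][NH:9]C`, joined by a single bond. The new carbon-carbon bond, C8-C7, joins the alkene carbon of the enamine to the amino-bearing carbon of the amidine. The new nitrogen-nitrogen bond, N9-N3, joins the two methyl-bearing nitrogens. N9-C8 breaks, and C7-N3 drops to a single bond. At the saddle point the reacting atoms form a ring of four atoms. In the open-chain product `C=[CH:8][CH:7](N)[N:3](C)[NH:9]C`, C7 bears a hydrogen, the amino group, N3 and C8; C8 bears a hydrogen, the methylene and C7; N3 bears a methyl group, C7 and N9; N9 bears a hydrogen, a methyl group and N3. On geometries from B3LYP-D3(BJ)/def2-SVP throughout: electronic energies in the gas phase, with barriers from the separated molecules. At B3LYP/def2-SVP this step's barrier is 96.6 kcal/mol, at B3LYP-D3(BJ)/def2-SVP 89.1 kcal/mol: a move by -7.5 kcal/mol. For that change the class's median is -6.6 kcal/mol over 44 steps computed alike; eight of ten lie between -7.7 kcal/mol and -5.5 kcal/mol; this step lies inside that span. The barrier at B3LYP/def2-SVP with the class's median added came within 1.1 kcal/mol of the barrier at B3LYP-D3(BJ)/def2-SVP in eight of ten or more of these steps: allow for as much on a next step of the class. Left as it stands, this step's 96.6 kcal/mol at B3LYP/def2-SVP lies 7.5 kcal/mol from its barrier at B3LYP-D3(BJ)/def2-SVP; once the median is added the distance is 0.9 kcal/mol (the sum: 90.0 kcal/mol): within the allowance. This step is one of the 44 steps counted.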